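Which bonds have to be made and broken when the azide meets the alkene in `N#CC[N:8]=[N+:7]=[N-:2].CC(=O)O[CH:4]=[C:6](C)C>>CC(=O)O[C@@H:4]1[N:8](CC#N)[N:7]=[N:2][C:6]1(C)C`?

The step drawn here, read from left to right, is a 1,3-dipolar cycloaddition of an azide to an alkene.

Two bonds have to be made: N8-C4 and N2-C6. Nothing is broken outright. N8-N7 drops to a single bond, and C4-C6 drops to a single bond. Now let us go through the molecules patiently, with the labels in hand. The azide is a chain of three nitrogen atoms, N8, N7 and N2. N7 carries a formal positive charge and N2 a formal negative one. N8 bears a methylene group, and that methylene group bears a cyano group. The alkene has its double bond between C4 and C6. C4 carries one hydrogen and the oxygen of an acetate ester, and C6 carries two methyl groups. In the product, C4, N8, N7, N2 and C6 make a ring of five atoms, and no atom carries a formal charge. C4 is drawn as a stereocentre, with its hydrogen and ester oxygen beside N8 and C6.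

Every barrier here is an electronic energy at B3LYP-D3(BJ)/def2-SVP; no structure was relaxed in a solvent model: each such model acts on the gas-phase geometries as they are; the zero of every barrier is the separated molecules. The barrier of this step is 8.4 kcal/mol in the gas phase, 10.7 kcal/mol in a conductor-like polarizable continuum model of toluene; the shift with the change of medium is +2.3 kcal/mol. In the class as counted, 759 steps, the shifts centre on a median of +0.9 kcal/mol, with eight of ten inside +0.4 kcal/mol to +1.6 kcal/mol; this step, itself counted, lies above that span. Should a further step of the class come up, add 0.9 kcal/mol to the value in the gas phase, and the result estimates that step's barrier in the conductor-like model of toluene, the margin being 0.7 kcal/mol (so far does the span reach from its median); the margin is on the shift alone, not on how true the continuum model is; the margin of this class is larger than half of its median shift (0.7 kcal/mol against 0.9 kcal/mol): in eight of ten counted steps the barrier shifts the same way, by +0.4 kcal/mol at one end and +1.6 kcal/mol at the other. For the step at hand, 8.4 kcal/mol plus 0.9 kcal/mol gives 9.3 kcal/mol; the calculation in the conductor-like model of toluene gives 10.7 kcal/mol; the two lie 1.4 kcal/mol apart, outside the margin; had nothing been added, 2.3 kcal/mol would lie between the two. With the geometries unchanged, a better level, ωB97M-V/def2-TZVP, gives this step a gas-phase barrier of 15.6 kcal/mol.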